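`c1coc(/[CH:1]=[CH:7]/[CH:4]=[CH:6]\[CH:8]=[CH2:5])c1`

Which bonds have to be made and broken here, and between which of the labelled atoms, C1 to C8? Read them off the reaction as drawn: `c1coc(/[CH:1]=[CH:7]/[CH:4]=[CH:6]\[CH:8]=[CH2:5])c1>>c1coc([C@H:1]2[CH2:5][CH:8]=[CH:6][CH:4]=[CH:7]2)c1`. As drawn, from left to right, this step is a 6 pi electrocyclic ring closure.

What is the reactant? A furan ring carries, on a ring carbon next to its oxygen, an open chain of six carbons, running C1, C7, C4, C6, C8, C5. Three double bonds lie along that chain: C7-C1, C6-C4 and C5-C8. The single bonds C4-C7 and C8-C6 stand between them. The drawing fixes two of these double bonds: at C7-C1 the furan ring and C4 are trans, and at C6-C4 the atoms C7 and C8 are cis.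

What sits at the reacting atoms? C1 bears the furan ring and one hydrogen. C7, C4, C6 and C8 bear one hydrogen each, and C5 is the methylene end of the chain, with two hydrogens. The chain carries no other substituent.

Now the changes, one by one. Which bond is made? C5-C1 forms, a new carbon-carbon bond between the two ends of the chain. And what is broken? As drawn, no bond breaks outright: C7-C1, C6-C4 and C5-C8 each drop to a single bond. C4-C7 rises to a double bond, and C8-C6 rises to a double bond. None of the bonds of the furan ring is on this list.

What is new in the product? A six-membered carbon ring, a cyclohexadiene, closed by the new bond. C1 is now a saturated ring carbon and a stereocentre as drawn, bearing hydrogen, the furan ring, C5 and C7, and C5 is a ring methylene.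

Counted from the reactant at its lowest located minimum; in this class one molecule passes through the saddle point; all at B3LYP-D3(BJ)/def2-SVP, geometries and harmonic frequencies too, as an ideal gas at 298.15 K and 1 atm. The Gibbs free energy of activation is the electronic barrier plus the changes in zero-point energy and thermal enthalpy, plus the entropy term, which is minus the temperature times the change in entropy. A correction of +0.6 kcal/mol leads from 29.8 kcal/mol in electronic energy to 30.4 kcal/mol in free energy. The entropy term alone comes to +1.6 kcal/mol: a single molecule keeps its translation and nearly all its rotation on the way to the saddle point. 173 reactions of the class are counted: their median correction is +0.8 kcal/mol, and four of five run from 0.0 kcal/mol to +1.3 kcal/mol; here it lies inside that range. A margin of 0.8 kcal/mol around the electronic barrier plus 0.8 kcal/mol took in at least four in five of these reactions: keep it for a further reaction. For this reaction the sum is 30.6 kcal/mol, the computed barrier 30.4 kcal/mol: a gap of 0.2 kcal/mol, inside the margin.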